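The ring in which the bonds change in `C1CCC(/[CH:5]=[S+:7]/[O-:1])C1.FC(F)(F)[C:8]#[CH:2]>>FC(F)(F)[C:8]1=[CH:2][C@H:5](C2CCCC2)[S:7][O:1]1` has five atoms at the saddle point: O1, S7, C5, C2 and C8. As drawn, from left to right, this step is a 1,3-dipolar cycloaddition of a sulfine (a thiocarbonyl oxide) to an alkyne. On the left, C5 carries the cyclopentyl ring and a hydrogen and is double-bonded to S7, which bears the positive charge, while O1 on sulfur bears the negative one. In the alkyne, C8 carries the trifluoromethyl group and C2 carries the hydrogen. On the right, the charges are gone. C5-C2 is a new bond and O1-C8 is a new bond, C5-S7 drops to a single bond, and C2-C8 drops to a double bond. The cyclopentyl ring stays on C5 and the trifluoromethyl group stays on C8.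

For planning purposes I want to know what this step costs. The saddle point and the minima on both sides were optimised at B3LYP-D3(BJ)/def2-SVP, and each other level named below is a single point on those structures. How high is the barrier at that level? What happens to it at each of the others? And what of the reaction energy? Energies are given in electronic energy at B3LYP-D3(BJ)/def2-SVP in the gas phase, unless something else is named, and a barrier is counted from the separated molecules.

Take the single points in turn, with the shifts ahead of the barriers themselves. Set against B3LYP-D3(BJ)/def2-SVP, B3LYP/6-31G(d)//B3LYP-D3(BJ)/def2-SVP raises the barrier, counted from the separated molecules, by 8.9 kcal/mol, both in electronic energy in the gas phase. With the next basis set, set against B3LYP-D3(BJ)/def2-SVP, B3LYP/def2-SVP//B3LYP-D3(BJ)/def2-SVP raises the barrier, counted from the separated molecules, by 8.6 kcal/mol, both in electronic energy in the gas phase. With another functional, set against B3LYP-D3(BJ)/def2-SVP, PBE0-D3(BJ)/def2-SVP//B3LYP-D3(BJ)/def2-SVP moves the barrier, counted from the separated molecules, by 0.6 kcal/mol, which counts as about the same, both in electronic energy in the gas phase. Two levels remain. For the first of the pair, set against B3LYP-D3(BJ)/def2-SVP, ωB97M-V/def2-TZVP//B3LYP-D3(BJ)/def2-SVP raises the barrier, counted from the separated molecules, by 10.2 kcal/mol, both in electronic energy in the gas phase. For the second, set against B3LYP-D3(BJ)/def2-SVP, ωB97X-D/def2-TZVP//B3LYP-D3(BJ)/def2-SVP raises the barrier, counted from the separated molecules, by 13.7 kcal/mol, both in electronic energy in the gas phase.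

Now the barriers themselves. Keeping the structures of the saddle point and of the minima on both sides as B3LYP-D3(BJ)/def2-SVP gave them, the barrier in electronic energy above the separated molecules in the gas phase is 9.1 kcal/mol at B3LYP-D3(BJ)/def2-SVP, 18.0 kcal/mol at B3LYP/6-31G(d), 17.7 kcal/mol at B3LYP/def2-SVP, 8.6 kcal/mol at PBE0-D3(BJ)/def2-SVP, 19.4 kcal/mol at ωB97M-V/def2-TZVP and 22.8 kcal/mol at ωB97X-D/def2-TZVP.

Last, the two sides of the reaction. The step carries a reaction energy in electronic energy between the separate, relaxed molecules of the two sides at B3LYP-D3(BJ)/def2-SVP in the gas phase that comes to -70.5 kcal/mol. Next comes a reaction energy in electronic energy between the separate, relaxed molecules of the two sides at B3LYP/6-31G(d)//B3LYP-D3(BJ)/def2-SVP in the gas phase that comes to -60.2 kcal/mol. Beside it stands a reaction energy in electronic energy between the separate, relaxed molecules of the two sides at B3LYP/def2-SVP//B3LYP-D3(BJ)/def2-SVP in the gas phase that comes to -62.5 kcal/mol. Then there is a reaction energy in electronic energy between the separate, relaxed molecules of the two sides at PBE0-D3(BJ)/def2-SVP//B3LYP-D3(BJ)/def2-SVP in the gas phase that comes to -77.9 kcal/mol. The remaining pair opens with a reaction energy in electronic energy between the separate, relaxed molecules of the two sides at ωB97M-V/def2-TZVP//B3LYP-D3(BJ)/def2-SVP in the gas phase that comes to -57.6 kcal/mol. It closes with a reaction energy in electronic energy between the separate, relaxed molecules of the two sides at ωB97X-D/def2-TZVP//B3LYP-D3(BJ)/def2-SVP in the gas phase that comes to -55.0 kcal/mol.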